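At the reactant end of the path, before any bond has started to change, the step is one molecule, and it is drawn as `O=[c:4]1[o:1][c:2](-c2cccc(F)c2)[n:6][s:5]1>>O=[C:4]=[O:1].Fc1cccc([C:2]#[N+:6][S-:5])c1`. As drawn, from left to right, this step is a loss of carbon dioxide from a 1,3,4-oxathiazol-2-one to a nitrile sulfide.

The reactant, `O=[c:4]1[o:1][c:2](-c2cccc(F)c2)[n:6][s:5]1`, is a five-membered ring of two carbons, one oxygen, one nitrogen and one sulfur. Going round the ring from the carbonyl carbon, C4 is joined to O1, O1 to C2, C2 to N6, N6 to S5, and S5 back to C4. The three neighbours of C4 are all heteroatoms: the exocyclic carbonyl oxygen, O1 and S5. C2 stands between O1 and N6 and bears the one carbon substituent of the ring, a phenyl group with a fluorine at a meta position relative to the carbon attached to C2. O1, N6 and S5 carry no substituent, and all four hydrogens of the molecule stand on the phenyl group. Written with localised bonds, the ring has C2-N6 as a double bond, while C4-O1, C2-O1 and S5-C4 are single bonds.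

Two bonds break: C2-O1 and S5-C4. Both are ring bonds, and breaking them opens the ring at two places and gives two separate fragments. No new bond forms between atoms that were unconnected in the reactant; the two remaining changes lie in bonds already present. C4-O1 rises to a double bond. With the carbonyl oxygen still on C4, that fragment is carbon dioxide, `O=[C:4]=[O:1]`, with C4 at its centre and O1 as one of its two oxygens. C2-N6, a double bond in the reactant as drawn, stands as a triple bond in the other fragment, `Fc1cccc([C:2]#[N+:6][S-:5])c1`. In that product an open chain runs from the phenyl group through C2 and N6 to S5, which is bound to N6 alone. The bond between nitrogen and sulfur remains in place, the phenyl group remains on C2, and the fluorine remains on its ring carbon. The drawing places a formal plus charge on N6 and a formal minus charge on S5, and the molecule as a whole is neutral, as are the reactant and carbon dioxide.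

A bond's progress is the share made of its change in Wiberg bond order from end to end of the path; the energies, electronic, in the gas phase, at B3LYP-D3(BJ)/def2-SVP, count from the minimum at the reactant end of the path. 34.4 kcal/mol up to the saddle point, +8.7 kcal/mol from end to end of the path. The saddle point in numbers: C2-O1 2.04 Å (bond order 0.28) and S5-C4 2.21 Å (bond order 0.51). On the mean the two breaking bonds have come 62% of their way at the saddle point; the 201 steps of its class computed alike show a median of 62%, eight of ten between 61% and 63%: this step lies at that median. These steps split at their median reaction energy, +8.4 kcal/mol: the less uphill half has its saddle points at a median of 62%, the other half at 62%: within a point of each other: in this class the two halves do not part; this step is of the more uphill half. Three classes computed alike, in the order of their median reaction energies, each with that median and with the median of how far the bonds have come at its saddle points: a Diels-Alder reaction, 3,898 steps: -35.0 kcal/mol, 35%; a Diels-Alder reaction of a 2-pyrone with an alkene, 34 steps: -13.6 kcal/mol, 40%; this step's class, 201 steps: +8.4 kcal/mol, 62%. Over the steps of this step's class the bond in C2-O1's place is the further along at the saddle point in 100 of every 100, the one in S5-C4's place in 0; in 0 the two are level or no call can be made; in this step C2-O1 is the further along. In this step's class the bonds have come within one point of the class's median in eight of ten or more of the steps: so much to allow for on a next step of the class. On the same geometries the more reliable ωB97M-V/def2-TZVP gives this step a barrier of 42.3 kcal/mol and a reaction energy of +17.8 kcal/mol. At ωB97M-V/def2-TZVP the median reaction energy for this step's class would be about +17 kcal/mol in place of +8.4 kcal/mol. At ωB97M-V/def2-TZVP the median reaction energy for the Diels-Alder reaction of a 2-pyrone with an alkene would be about -21 kcal/mol in place of -13.6 kcal/mol.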